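How far along its path does the saddle point of this step lie, and where does that put it among steps of its kind?

Let us stand at the reactant end of the path, where every bond is still as drawn, and look at the whole change: `COc1ccc([C@@H:3]2[N:1]=[C:9](OC)[CH2:4]2)cc1>>COc1ccc(/[CH:3]=[N:1]/[C:9](OC)=[CH2:4])cc1`.

The step drawn here, read from left to right, is a four-electron ring opening of a 1-azetine.

Take the reactant first, `CO[C:9]1=[N:1][C@@H:3](c2ccc(OC)cc2)[CH2:4]1`. Its ring has four atoms: N1, C3, C4 and C9, joined in that order and closed by a double bond between C9 and N1. C9 has three neighbours: N1, C4 and the oxygen of a methoxy group. C3 is the stereocentre of the molecule. It carries one hydrogen and a phenyl ring, and that phenyl ring bears a second methoxy group para to C3. C4 is a ring methylene group with two hydrogens, and it stands between C3 and C9. N1 carries no substituent at all; its neighbours are C9 and C3.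

Now read across to the product, `[CH2:4]=[C:9](/[N:1]=[CH:3]/c1ccc(OC)cc1)OC`. The ring is gone, and the same four atoms form an open chain that runs C4, C9, N1, C3. C4 is now a methylene end, doubly bonded to C9. C9 keeps its methoxy group, N1 stands between C9 and C3, and C3 keeps its hydrogen and its methoxyphenyl ring, though it is a stereocentre no longer.

Four bonds change between these two structures. One bond breaks outright: C4-C3 breaks, which opens the ring. C4-C9 rises to a double bond. N1-C3 rises to a double bond. C9-N1 drops to a single bond.

Now look at the atoms at each end of the breaking bond. C4 bears its two hydrogens, and its neighbour C9 bears the methoxy group. C3 bears the hydrogen and the methoxyphenyl ring, and its neighbour N1 bears nothing beyond the ring bonds. C9 and C3 lie across the ring from each other, as do N1 and C4.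

At B3LYP-D3(BJ)/def2-SVP in the gas phase: electronic energies, counted from the minimum at the reactant end of the path; a bond's progress is the share made of its change in Wiberg bond order between the path's two ends.

27.2 kcal/mol up to the saddle point, -3.4 kcal/mol from end to end of the path.

At the saddle point C4-C3 measures 2.15 Å (bond order 0.53).

At the saddle point the breaking bond has come 48% of its way; its class, 284 steps computed alike, has a median of 46%, with eight of ten from 44% to 50%: this step lies inside that span.

Up to a reaction energy of -6.2 kcal/mol, their median, these steps make up the more downhill half, with saddle points at a median of 45%; the other half at 47%: in this class the bonds have come less far at the saddle points of the more downhill steps; this step is of the less downhill half.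

Three classes, computed alike and ordered by their median reaction energies, each with that median and, behind it, the median of how far the bonds have come at its saddle points: 233 steps of the kind a 1,3-dipolar cycloaddition of a diazo compound to an alkyne: -44.0 kcal/mol, 27%; 53 steps of the kind a [2+2] cycloaddition of a ketene with an alkene to a cyclobutanone: -28.4 kcal/mol, 41%; this step's own class, 284 steps: -6.2 kcal/mol, 46%.

Eight of ten or more of the steps of this step's class keep within 4 points of its median; allow for as much on a next step of the class; less far the more downhill that next step is. On the same geometries the more reliable ωB97M-V/def2-TZVP gives this step a barrier of 32.3 kcal/mol and a reaction energy of +3.3 kcal/mol. In electronic energy the path therefore ends above its start, not below. A path's ends need not be the lowest conformers: between the lowest located minima of the two sides, ωB97M-V/def2-TZVP gives an electronic reaction energy of 0.0 kcal/mol. At ωB97M-V/def2-TZVP the median reaction energy for this step's class would be about -1 kcal/mol in place of -6.2 kcal/mol.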